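Nothing here is taken on trust, so start with what is drawn. The reaction as drawn is `NC(=O)[C:2](/[CH:3]=[CH:1]/CCCC[CH:9]=[CH2:6])=[CH2:5]>>NC(=O)[C:2]1=[CH:3][C@@H:1]2CCCC[C@H:9]2[CH2:6][CH2:5]1`. C2 carries the carboxamide group and the methylene end C5. C3 bears one hydrogen and links C2 to C1. C1 bears a chain of four methylene groups that runs to C9, and C9 holds the methylene end C6. Two bonds must form, C1-C9 and C5-C6. C3-C2 rises to a double bond, while C1-C3, C2-C5 and C9-C6 each drop to a single bond. The drawn product has two six-membered rings that share one bond.

The step drawn here, read from left to right, is an intramolecular Diels-Alder reaction.

What would one expect from these structures alone? The forecaster reasoned that the carboxamide on C2 would only somewhat lower the electron richness of the diene. It expected the terminal alkene to bring no activating group. The forecaster concluded that the partners would lack a strong donor-acceptor pairing. It guessed the height of the barrier from that. The forecaster argued that the tether would force C1 and C9 into closest contact first. C5 and C6 should trail as the free ends. The transition state should sit near the midpoint of the path. Both bonds should form in a single event, through one transition state and with no intermediate.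

Now the path itself. Unless something else is named, an energy here is an electronic energy at B3LYP-D3(BJ)/def2-SVP in the gas phase, and a barrier is counted from the minimum at the reactant end of the path. By bond order is meant the Wiberg bond order in the IAO basis.

How far apart do the pairs C1 and C9, C5 and C6 stand on the climb? At 25% of the stretch of the path in which the bonds change the electronic energy at B3LYP-D3(BJ)/def2-SVP in the gas phase is 12.4 kcal/mol above the minimum at the reactant end of the path, with C1-C9 at 2.57 Å (bond order 0.12), C5-C6 at 2.42 Å (0.16).

Where does the transition state lie? The transition state comes at 42% of the stretch of the path in which the bonds change. The blind forecast that the transition state would be central does not hold: judged by how far the bond changes have come, the transition state is early.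

How high is the crossing there? The calculation gives a barrier of 15.0 kcal/mol in electronic energy above the minimum at the reactant end of the path at B3LYP-D3(BJ)/def2-SVP in the gas phase. Beside it stands a barrier of 21.7 kcal/mol in electronic energy above the minimum at the reactant end of the path at ωB97M-V/def2-TZVP//B3LYP-D3(BJ)/def2-SVP in the gas phase. As to the height, the blind forecast of 25.0 kcal/mol for the barrier in electronic energy above the minimum at the reactant end of the path at B3LYP-D3(BJ)/def2-SVP in the gas phase lies 10.0 kcal/mol over the calculated value.

And the sequence of C1-C9 and C5-C6? The blind forecast that C1-C9 would change before C5-C6 along the path is one that the numbers lean against: they put C5-C6 ahead, though not by enough on every measure for a firm call.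

How many stages does the path run in? The forecast that the path would run in one stage holds: the path runs in one stage.

And how do C1-C9 and C5-C6 stand on the far side of the crossing? At 99% of the stretch of the path in which the bonds change the electronic energy at B3LYP-D3(BJ)/def2-SVP in the gas phase is 32.0 kcal/mol below the minimum at the reactant end of the path, with C1-C9 at 1.73 Å (bond order 0.91), C5-C6 at 1.58 Å (0.98).

The point at 99% of that stretch is not the path's end: its energy stands 14.2 kcal/mol above the minimum at the product end of the path. The calculation finds a reaction energy in electronic energy between the minima at the two ends of the path at B3LYP-D3(BJ)/def2-SVP in the gas phase that comes to -46.2 kcal/mol.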